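`CCOC(=O)[C:7]1=[N:3][C@@H:2](C)[CH2:1]1`

The bonds that change here are C1-C2, C1-C7, N3-C2 and C7-N3, all in the reaction `CCOC(=O)[C:7]1=[N:3][C@@H:2](C)[CH2:1]1>>CCOC(=O)[C:7](/[N:3]=[CH:2]/C)=[CH2:1]`.

As drawn, from left to right, this step is a four-electron ring opening of a 1-azetine.

What is the molecule on the left? It is `CCOC(=O)[C:7]1=[N:3][C@@H:2](C)[CH2:1]1`, a four-membered ring made of C1, C2, N3 and C7, with nitrogen as its one heteroatom. C7 and N3 are joined by the double bond of the ring. The other three ring bonds, C1-C7, C1-C2 and N3-C2, are drawn single.

What is the molecule on the right? It is `[CH2:1]=[C:7](/[N:3]=[CH:2]/C)C(=O)OCC`, an open chain in which the same four atoms run in the order C1, C7, N3, C2. The ring is gone. C1 is now a methylene end, doubly bonded to C7, and C2 is doubly bonded to N3. The single bond C7-N3 joins these two double bonds.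

Which bond is lost? C1-C2 breaks. It joins the methylene carbon C1 to the carbon that holds the methyl group, and it is the one bond on the list that goes entirely. No bond forms between atoms that were unbonded on the left.

What becomes of the other three bonds? C1-C7 rises to a double bond. N3-C2 rises to a double bond. C7-N3 drops to a single bond. Each of these three pairs of atoms stays bonded from left to right.

What sits on the reacting atoms? C1 carries two hydrogens on both sides of the arrow. C2 carries one hydrogen and a methyl group. It is a stereocentre in the ring as drawn, and in the chain it is a doubly bonded carbon with the same two substituents. N3 carries no substituent in either structure, and its two neighbours are C7 and C2 throughout. C7 carries the ethyl ester group, attached through the carbonyl carbon, in both structures.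

How do the two groups stand to each other? C7 and C2 are two ring atoms that share no bond, and each is joined to both N3 and C1. The ester group therefore stands next to N3 and C1, and the methyl group stands next to the same two atoms from the other side of the ring.

Counted from the minimum at the reactant end of the path, the energies are electronic, at B3LYP-D3(BJ)/def2-SVP in the gas phase; how far a bond has come is measured by the share made of its change in Wiberg bond order from end to end of the path. The barrier comes to 30.8 kcal/mol, the reaction energy to -9.3 kcal/mol. The saddle point has C1-C2 at 2.10 Å (bond order 0.57).

44%: so far the breaking bond has come at the saddle point; over 284 steps of the class, computed alike, the median is 46%, and the middle eight tenths run from 44% to 50%: this step lies at the lower edge of that span, within a point of its end. Of these steps the half with a reaction energy of -6.2 kcal/mol or under has its saddle points at a median of 45%, the other half at 47%: in this class the bonds have come less far at the saddle points of the more downhill steps; this step is of the more downhill half. The 87 classes computed alike, cut in three by their median reaction energies: in the most downhill third (-107.9 kcal/mol to -31.5 kcal/mol) the classes' saddle points lie at a median of 27%, in the middle third at 39%, in the third at the uphill end (-9.5 kcal/mol to +39.7 kcal/mol) at 51%; this step's class, at -6.2 kcal/mol, is of the last third; for related steps textbooks know this direction, the more downhill the earlier the saddle point, as the Hammond postulate. Eight of ten or more of the steps of this step's class keep within 4 points of its median; allow for as much on a next step of the class; less far the more downhill that next step is.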